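Read the groups at the reacting atoms straight off this drawing: `O=c1o[cH:5][cH:7][cH:6][cH:8]1.CO/[CH:3]=[CH:1]/C=O>>CO[C@H:3]1[C@H:5]2OC(=O)[C@H:8]([CH:6]=[CH:7]2)[C@@H:1]1C=O`. As drawn, from left to right, this step is a Diels-Alder reaction of a 2-pyrone with an alkene. What do you see on the pyrone? It is a six-membered ring holding one ring oxygen and a carbonyl carbon bonded to that oxygen, and the other four ring atoms, C5, C7, C6 and C8, form the diene, with double bonds C5-C7 and C6-C8. C5 is bonded to the ring oxygen, and C8 is bonded to the carbonyl carbon. And the alkene? Its double bond is C1-C3, where C3 carries a methoxy group and C1 carries a formyl group. Which bonds change? C8-C1 forms and C5-C3 forms. C8-C6 drops to a single bond, C7-C5 drops to a single bond and C1-C3 drops to a single bond, while C6-C7 rises to a double bond. What is new in the product? A six-membered carbon ring of C1, C3, C5, C7, C6 and C8, bridged from C5 to C8 by the ring oxygen and the carbonyl carbon of the pyrone. C1, C3, C5 and C8 each now carry four single bonds. Electronic energies in the gas phase, barriers from the separated molecules; both levels on geometries from B3LYP-D3(BJ)/def2-SVP. From B3LYP-D3(BJ)/def2-SVP to ωB97M-V/def2-TZVP this step's barrier goes from 20.2 kcal/mol to 24.5 kcal/mol: by +4.3 kcal/mol. For that change the class's median is +4.7 kcal/mol over 180 steps computed alike; eight of ten lie between +3.9 kcal/mol and +6.2 kcal/mol; this step lies inside that span. An estimate for a next step of the class computed alike: its barrier at B3LYP-D3(BJ)/def2-SVP and the class's median on top, 1.5 kcal/mol either way, for the barrier at ωB97M-V/def2-TZVP; eight of ten or more of the counted steps bear that out. On this step itself the barrier at B3LYP-D3(BJ)/def2-SVP lies 4.3 kcal/mol from the one at ωB97M-V/def2-TZVP; the median added brings it to 24.9 kcal/mol, 0.4 kcal/mol away: within the allowance. None of the 180 steps counted is this step.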